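What is the barrier of the step `C[CH:8]([OH:2])[O:3][C:4](N)=O>>C[CH:8]=[O:3].N[C:4](=O)[OH:2]` in each of two kinds of energy, where does its correction stand among the steps of its class, and what margin does a further step of that class need?

The reactant `C[CH:8]([OH:2])[O:3][C:4](N)=O` is one molecule with two oxygens on one carbon: C8 bears a methyl group, a hydrogen, the hydroxyl oxygen O2 and the linking oxygen O3. O3 joins C8 to C4, the carbonyl carbon of a carbamate, and C4 also bears an amino group and its carbonyl oxygen. In this step, as in every member of its class, a carbon-oxygen bond forms, two carbon-oxygen bonds break and a carbon-oxygen single bond becomes a double bond; the members are steps that start from one molecule, all from two public data sets and recomputed here. Membership goes by the changing bonds and by which of them share an atom, not by what else the molecule bears; the largest member has 10 non-hydrogen atoms.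

In the reactant, O2 and C4 are separated by C8 and O3. The new bond C4-O2 forms between the hydroxyl oxygen and the carbonyl carbon. C4-O3 breaks, C8-O2 breaks, and C8-O3 rises to a double bond. At the saddle point the reacting atoms C4, O2, C8 and O3 form a ring of four atoms. The step gives two molecules: acetaldehyde `C[CH:8]=[O:3]`, where C8 now bears a double bond to O3, and carbamic acid `N[C:4](=O)[OH:2]`, where C4 now bears the hydroxyl oxygen O2 in place of O3.

Both barriers count from the minimum at the reactant end of the path, at B3LYP-D3(BJ)/def2-SVP, with geometries and harmonic frequencies of that level, as an ideal gas at 298.15 K and 1 atm; in this class one molecule passes through the saddle point. From electronic to Gibbs free energy a barrier adds three changes: zero-point energy, thermal enthalpy, and entropy times minus the temperature. For this step the calculation gives 56.0 kcal/mol in electronic energy and 54.8 kcal/mol in free energy: its correction is -1.2 kcal/mol. -2.1 kcal/mol is the median correction over 110 of the class's steps, and -3.4 kcal/mol to -0.9 kcal/mol holds four in five of them; the step told here lies inside that range. With only the electronic barrier of a further step in hand: take off 2.1 kcal/mol, keep 1.3 kcal/mol as margin; at least four of five counted steps lay inside. On this step the rule predicts 53.9 kcal/mol, the calculation finds 54.8 kcal/mol, 0.9 kcal/mol away, inside the margin.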